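Do the new carbon-carbon bonds of this step stand equally long at the transition state? Let us put the step on the board: `O=S(N1CCCC[C@H]1C(=O)NCc1ccccc1)(/[CH:4]=[CH:1]/c1ccccc1)=O.[CH:2]1=[CH:7][CH:3]=[CH:9]C1>>c1(CNC(=O)[C@H]2N(CCCC2)S([C@H:4]2[C@H:1](c3ccccc3)[C@@H:9]3[CH:3]=[CH:7][C@H:2]2C3)(=O)=O)ccccc1`

This is a Diels-Alder reaction.

We read the structures slowly. Between the partners, C1-C9 and C4-C2 form. In the product, C4-C1, C9-C3 and C7-C2 each drop to a single bond, and C3-C7 turns into a double bond. Now the groups near these atoms. On the alkene of the substrate, C4 bears the sulfonyl group and C1 bears a phenyl ring. The sulfur is joined to the nitrogen of a six-membered ring, and the ring carbon next to that nitrogen carries the benzyl amide group. In the cyclopentadiene, C9 and C2 are the ends of the diene, and a methylene group links them.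

C4 and C1 carry different groups, and this gives us our questions. Do those groups leave the two new contacts equal? How far have the old bonds changed at the transition state? Which partner gives electrons to the other?

How large is the barrier, and where does the step end?

The structures and energies were taken from OrbMol v2, which is a neural network potential. The potential was built to copy ωB97M-V with def2-TZVPD. Energies and geometries both carry a correction from a small network taught on similar steps at the potential's target DFT level.

Take the new contacts. C1-C9 in the transition state, 2.22 Å, and C4-C2, 2.22 Å, are about the same. Beside that picture we set C1-C9 measuring 1.57 Å at the product end and C4-C2 measuring 1.57 Å at the path's product end.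

Charges and Wiberg bond orders were taken from GFN2-xTB. For the new contacts, the computed structure has a bond order of 0.29 for C1-C9 at the saddle and a bond order of 0.31 for C4-C2. The alkene bond of the substrate shows a bond order of 1.47 for C4-C1. Around the ring of the cyclopentadiene we read a bond order of 1.48 for C9-C3, a bond order of 1.39 for C3-C7 and a bond order of 1.47 for C7-C2.

And the electrons? The cyclopentadiene has given up electron density at the transition state, and the substrate has taken up electron density at the saddle point.

Barriers count from the separate molecules, in gas-phase electronic energy.

The calculation puts before us a 10.9 kcal/mol barrier. For the step as a whole we write down a reaction energy of -32.6 kcal/mol between the separate, relaxed molecules of both sides. A single initial conformer underlies the barrier. The sulfonyl group on the alkene lies away from the diene (exo), and the other approach is not told here.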